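Exam question: follow the reaction `COC(=O)[C:1](C#N)=[N+:9]=[N-:7].CC[C:4](C)=[S:3]>>CC[C@:4]1(C)[N:7]=[N:9][C@@:1](C#N)(C(=O)OC)[S:3]1` along its path, from the reactant end to the product end, and state where the transition state lies, how far the bond changes have come there and how high the barrier stands.

The step drawn here, read from left to right, is a 1,3-dipolar cycloaddition of a diazo compound to a thiocarbonyl group.

At the reactant end of the path, the bonds are those drawn on the left. In the diazo compound `COC(=O)[C:1](C#N)=[N+:9]=[N-:7]`, C1 carries the cyano group and the methyl ester group and is joined by a double bond to N9. N9 carries the positive formal charge and is joined by a double bond to the terminal N7, which carries the negative formal charge. In the thiocarbonyl compound `CC[C:4](C)=[S:3]`, C4 carries a methyl group and an ethyl group and is joined by a double bond to S3, and these two atoms carry no formal charge.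

The right-hand side of the drawing shows which bonds must change. S3 is joined to C1 there, so C1-S3 is a new bond, and N7 is joined to C4, so N7-C4 is a new bond. Two bonds form. The product is a ring of five atoms, holding C1, N9, N7, C4 and S3. In it, C1-N9 drops to a single bond and S3-C4 drops to a single bond. N9 and N7 are joined by a double bond in the product and carry no formal charge there. The cyano, ester, methyl and ethyl groups stay outside the ring, as substituents on C1 and C4.

Energies and bond orders now come in, as the calculation has them. Barriers are counted from the complex of the two partners; unless something else is named they are given in electronic energy, in the gas phase, at B3LYP-D3(BJ)/def2-SVP. The bond orders are of Wiberg's kind, in the IAO basis.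

The atoms to look at are the pair C1 and S3 and the pair N7 and C4. 26% into the stretch of the path in which the bonds change, the electronic energy at B3LYP-D3(BJ)/def2-SVP in the gas phase stands at 14.4 kcal/mol above the complex of the two partners; C1-S3 is 2.61 Å long (bond order 0.14), N7-C4 is 2.30 Å long (0.18).

Where does the transition state lie? The transition state lies at 44% of the stretch of the path in which the bonds change.

How far have the bond changes come there? Judged by how far the bond changes have come at the transition state, 37% on average (under 40% early, over 60% late), the transition state is early; the per cent of the stretch says where it lies on the way, which is another measure.

How high does the transition state stand? The climb comes out as a barrier of 17.1 kcal/mol in electronic energy above the complex of the two partners at B3LYP-D3(BJ)/def2-SVP in the gas phase. Beside it stands a barrier of 19.7 kcal/mol in electronic energy above the complex of the two partners at ωB97M-V/def2-TZVP//B3LYP-D3(BJ)/def2-SVP in the gas phase.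

Along the path the bonds change in one stage.

Then C1-S3 and N7-C4 are again the bonds to look at. 76% into the stretch of the path in which the bonds change, the electronic energy at B3LYP-D3(BJ)/def2-SVP in the gas phase stands at 6.3 kcal/mol above the complex of the two partners; C1-S3 is 2.17 Å long (bond order 0.70), N7-C4 is 1.71 Å long (0.79).

The point at 76% of that stretch is not the path's end: its energy stands 16.0 kcal/mol above the minimum at the product end of the path. The calculation gives a -9.7 kcal/mol reaction energy in electronic energy between the minima at the two ends of the path at B3LYP-D3(BJ)/def2-SVP in the gas phase. B3LYP-D3(BJ)/def2-SVP puts this step's reaction energy too high: on the same geometries ωB97M-V/def2-TZVP gives -17.2 kcal/mol.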